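`C[N+:3]([C-:5](c1ccccc1F)[CH:8]=[CH2:6])=[CH2:4]>>C[N:3]1[C:5](c2ccccc2F)=[CH:8][CH2:6][CH2:4]1`

`COC(=O)C[C-:5]([CH:8]=[CH2:6])[N+:3](C)=[CH2:4]>>COC(=O)C[C:5]1=[CH:8][CH2:6][CH2:4][N:3]1C`

The two reactions shown share their class: either one, taken from left to right as drawn, is a 1,5-electrocyclisation of a C-vinyl azomethine ylide.

Single change between the two structures: the group on C5, a 2-fluorophenyl ring in the 2-fluorophenyl member, a (methoxycarbonyl)methyl group in the (methoxycarbonyl)methyl member. Left-hand side, for both members: an open-chain ylide. N3 bears a formal plus charge and is double-bonded to the methylene carbon C4. C5 bears a formal minus charge, is singly bonded to N3, and carries the vinyl unit of C8 and C6. Right-hand side: a neutral five-membered ring through N3, C5, C8, C6 and C4. New on the right is the C4-C6 bond, which closes the ring. C5-C8 rises to a double bond. N3-C4 drops to a single bond. C8-C6 drops to a single bond. Both double bonds of the left-hand side are gone, and no pair of atoms loses its connection. The group sits on C5 on both sides, directly on an atom whose bonds change. On the left, that atom is the carbanion carbon between N3 and C8; on the right, it is the ring carbon next to N3, at the C5-C8 double bond. In the 2-fluorophenyl member, the phenyl ring is attached directly, with fluorine on the neighbouring ring position; in the (methoxycarbonyl)methyl member, a methylene links C5 to the ester group.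

One definition serves both members: right-hand side less left-hand side, taken between the reactant and the product, each at its lowest located minimum; a difference of 1.0 kcal/mol or less is too close to call; above that, the lower reaction energy is the more negative or less positive one; neither the kind of energy nor the medium changes: each number is an electronic reaction energy in the gas phase; the same structures, those optimised at B3LYP-D3(BJ)/def2-SVP, are used at both levels.

At B3LYP/def2-SVP the 2-fluorophenyl member shows a reaction energy of -37.4 kcal/mol, the (methoxycarbonyl)methyl member one of -39.2 kcal/mol; the difference comes to 1.8 kcal/mol, and the lower value belongs to the (methoxycarbonyl)methyl member.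

The 2-fluorophenyl member has a reaction energy of -36.6 kcal/mol at B3LYP-D3(BJ)/def2-SVP, the (methoxycarbonyl)methyl member one of -38.8 kcal/mol; the difference comes to 2.2 kcal/mol, and the lower value belongs to the (methoxycarbonyl)methyl member.

Run the (methoxycarbonyl)methyl member's reaction forwards and the 2-fluorophenyl member's backwards, on paper: the energy of that exchange is the (methoxycarbonyl)methyl member's reaction energy less the 2-fluorophenyl member's.

Putting B3LYP-D3(BJ)/def2-SVP in place of B3LYP/def2-SVP shifts the 2-fluorophenyl member's reaction energy by +0.8 kcal/mol and the (methoxycarbonyl)methyl member's by +0.4 kcal/mol; with its sign, the difference is -1.8 kcal/mol before and -2.2 kcal/mol after the change, 0.4 kcal/mol apart.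

Within the class (122 counted pairs from 78 reactions), by size, reaction energies shift by 0.6 kcal/mol in the median and differences change by 0.2 kcal/mol; eight in ten differences change by no more than 0.7 kcal/mol; for the 107 pairs that can be ranked at B3LYP/def2-SVP, the ranking at B3LYP-D3(BJ)/def2-SVP is the same in 105, reversed in none and too close to call in 2; this pair is part of that count.

Given a further pair from this class, the difference at B3LYP/def2-SVP serves as the estimate at B3LYP-D3(BJ)/def2-SVP, to within 0.7 kcal/mol eight times out of ten; of the 107 ranked pairs the ranking survives in 105; the 0.2 kcal/mol of a difference compares with 0.6 kcal/mol for a reaction energy on its own: at least double; whether either level is right in itself, these counts do not say.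

Carried over unchanged, this pair's difference would be off by 0.4 kcal/mol, within the 0.7 kcal/mol allowed; at B3LYP/def2-SVP as at B3LYP-D3(BJ)/def2-SVP, the lower reaction energy belongs to the (methoxycarbonyl)methyl member.

How often such an estimate holds was counted on some computed cases of the class; for further cases it may hold less often.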